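I start with the ring of atoms in which the bonds change, and I write the step down to find it: `CC(=O)[CH:4]=[N+:9]=[N-:8].CCC[C:2]#[N:5]>>CCC[C:2]1=[N:5][N:8]=[N:9][C@H:4]1C(C)=O`. At the saddle point the reacting atoms form a ring of five atoms: C4, N9, N8, N5 and C2. The step drawn here, read from left to right, is a 1,3-dipolar cycloaddition of a diazo compound to a nitrile.

Now I read the partners. The diazo compound carries an acetyl group on C4. C4 is bonded to N9, and N9 to the terminal N8. N9 has the formal plus charge, N8 the formal minus. The nitrile has a propyl chain on C2 and a triple bond C2-N5. Two bonds must form: C4-C2 and N8-N5. C4-N9 drops to a single bond. C2-N5 is drawn triple on the left and double on the right.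

That settles the bonds. Next I pin down the geometries. The saddle point and the minima on both sides were optimised at B3LYP-D3(BJ)/def2-SVP in the gas phase. Every other level I use is a single point on those geometries. I have two questions. How high is the barrier at each level? On which side of zero does the reaction energy come out at each level?

Barriers are counted from the separated molecules; unless something else is named they are given in electronic energy, in the gas phase, at B3LYP-D3(BJ)/def2-SVP.

I begin with the geometries' own level. The calculation gives a barrier in electronic energy above the separated molecules at B3LYP-D3(BJ)/def2-SVP in the gas phase that comes to 21.5 kcal/mol. For the two sides of the step I note a -3.7 kcal/mol reaction energy in electronic energy between the separate, relaxed molecules of the two sides at B3LYP-D3(BJ)/def2-SVP in the gas phase. That pair is my reference.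

I take the same functional with another basis set: B3LYP-D3(BJ)/def2-TZVP. What does the barrier come to now? This single point brings a barrier in electronic energy above the separated molecules at B3LYP-D3(BJ)/def2-TZVP//B3LYP-D3(BJ)/def2-SVP in the gas phase that comes to 25.6 kcal/mol. The step also carries a 1.7 kcal/mol reaction energy in electronic energy between the separate, relaxed molecules of the two sides at B3LYP-D3(BJ)/def2-TZVP//B3LYP-D3(BJ)/def2-SVP in the gas phase. I write down the shift: set against B3LYP-D3(BJ)/def2-SVP, B3LYP-D3(BJ)/def2-TZVP//B3LYP-D3(BJ)/def2-SVP raises the barrier, counted from the separated molecules, by 4.1 kcal/mol, both in electronic energy in the gas phase.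

Now I try another functional, with another basis set too: M06-2X/6-31G(d). I ask the same two questions. The saddle point stands at a barrier in electronic energy above the separated molecules at M06-2X/6-31G(d)//B3LYP-D3(BJ)/def2-SVP in the gas phase that comes to 23.7 kcal/mol. Between the two sides I find a -8.0 kcal/mol reaction energy in electronic energy between the separate, relaxed molecules of the two sides at M06-2X/6-31G(d)//B3LYP-D3(BJ)/def2-SVP in the gas phase. Again I write down the shift: set against B3LYP-D3(BJ)/def2-SVP, M06-2X/6-31G(d)//B3LYP-D3(BJ)/def2-SVP raises the barrier, counted from the separated molecules, by 2.2 kcal/mol, both in electronic energy in the gas phase.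

Then comes a third functional, back on the basis set of the second level: ωB97X-D/def2-TZVP. Here the saddle point stands at a barrier in electronic energy above the separated molecules at ωB97X-D/def2-TZVP//B3LYP-D3(BJ)/def2-SVP in the gas phase that comes to 27.7 kcal/mol. The two sides give a -4.8 kcal/mol reaction energy in electronic energy between the separate, relaxed molecules of the two sides at ωB97X-D/def2-TZVP//B3LYP-D3(BJ)/def2-SVP in the gas phase. One shift remains: set against B3LYP-D3(BJ)/def2-SVP, ωB97X-D/def2-TZVP//B3LYP-D3(BJ)/def2-SVP raises the barrier, counted from the separated molecules, by 6.2 kcal/mol, both in electronic energy in the gas phase.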